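`c1cncc(/[CH:9]=[CH:2]/[CH2:1][O:8][CH:4]=[CH2:3])c1`

The ring where the bonds change has six reacting atoms at the saddle point, a chair, and it runs through C1, C2, C9, C3, C4 and O8 in the step `c1cncc(/[CH:9]=[CH:2]/[CH2:1][O:8][CH:4]=[CH2:3])c1>>c1cncc([C@H:9]([CH2:3][CH:4]=[O:8])[CH:2]=[CH2:1])c1`. Left side: the reactant is an ether. O8 carries a vinyl group on one side, with C4 bonded to O8 and double-bonded to the terminal methylene carbon C3. On its other side O8 carries C1, a methylene carbon bonded to C2, and C2 is double-bonded to C9. C9 carries the nitrogen-containing ring and one hydrogen. The reactant is an allyl vinyl ether, and the step is a Claisen rearrangement.

Right side: C9 keeps the nitrogen-containing ring and its hydrogen, and it is now bonded to C3 too. C3 is a methylene carbon bonded to C4, and C4 is an aldehyde carbon with O8 as its oxygen. C2 and C1 have become a vinyl group on C9.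

Counting the changes: one bond forms, C3-C9, and one breaks, O8-C1. The other four are changes of order. C4-O8 rises to a double bond and C1-C2 rises to a double bond. C3-C4 drops to a single bond and C2-C9 drops to a single bond. C9 ends up with four different groups: the nitrogen-containing ring, the hydrogen, the vinyl group and the arm that ends in the aldehyde. The product as drawn is one of two mirror forms. The bonds of the nitrogen-containing ring stand the same on both sides as drawn. No atom is added or lost, so reactant and product are isomers.

How high is the barrier to this rearrangement?

No structure was relaxed in a solvent: each number there rests on single points at the gas-phase geometries and is set against the gas phase; energies are electronic, at B3LYP-D3(BJ)/def2-SVP, the barrier counted from the minimum at the reactant end of the path; 0.5 kcal/mol or less counts as about the same. The calculation gives this rearrangement a barrier of 26.1 kcal/mol in the gas phase. For acetonitrile, the conductor-like model lowers the barrier by 0.8 kcal/mol; SMD lowers it by 0.3 kcal/mol: the second counts as about the same as in the gas phase. For toluene, the conductor-like model lowers the barrier by 0.4 kcal/mol; SMD lowers it by 0.1 kcal/mol: both count as about the same as in the gas phase. Between the two solvents in the conductor-like model the barrier differs by 0.4 kcal/mol, which counts as about the same. The charges are IAO charges. The labelled atoms as drawn are C1, C2, C3, C4, C9 and O8, and at them C3-C9 forms, O8-C1 breaks, C4-O8 rises to a double bond, C1-C2 rises to a double bond, C3-C4 drops to a single bond and C2-C9 drops to a single bond. Signs aside, the labelled atoms bear 0.19 e more charge at the transition state than at the reactant end of the path. Of every 100 steps computed alike whose labelled atoms bear over 0.10 e more charge, signs aside, at the transition state, acetonitrile in the conductor-like model lowers the barrier in 64, leaves it about the same in 20 and raises it in 16: this step is one of the 64 with the lower barrier; in SMD acetonitrile leaves this step's barrier about the same.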